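Start with the groups at the reacting atoms, as drawn: `C[S:1][O:8][C@@H:9](c1ccoc1)[C:7]#[CH:4]>>C[S@@:1]([CH:4]=[C:7]=[CH:9]c1ccoc1)=[O:8]`. The step drawn here, read from left to right, is a [2,3]-sigmatropic rearrangement of a propargylic sulfenate to an allenyl sulfoxide.

Read the reactant from its sulfur end, and you see that S1 carries a methyl group and a single bond to O8. O8 links S1 to C9. What does C9 carry? Four things: a hydrogen, O8, a furan ring and the alkyne carbon C7. The furan is a five-membered ring with one oxygen, and it is joined to C9 through a carbon that has no bond to the ring oxygen. None of the bonds of the furan change in this step. C9 is drawn as a stereocentre. C7 is joined by a triple bond to C4, and C4 is the end of the alkyne, bearing one hydrogen.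

Which bonds change? Trace the chain of reacting atoms: S1, O8, C9, C7, C4. C4-S1 forms, a new carbon-sulfur bond between the two ends of that chain. C9-O8 breaks. C7-C9 rises to a double bond. O8-S1 rises to a double bond. C4-C7, a triple bond in the reactant, is a double bond in the product. At the saddle point these five reacting atoms form a ring.

What is new in the product? C4, C7 and C9 now make an allene, with C7 at its centre, the hydrogen on C4 and the furan on C9. S1 now bears the methyl group, doubly bonded O8 and C4, and it is drawn with a defined configuration.

Geometries from B3LYP-D3(BJ)/def2-SVP; on them electronic energies in the gas phase, barriers from the reactant at its lowest located minimum. The barrier of this step: 17.9 kcal/mol at B3LYP-D3(BJ)/def2-SVP; 22.6 kcal/mol at ωB97M-V/def2-TZVP; the move, +4.7 kcal/mol. For that change the class's median is +1.4 kcal/mol over 65 steps computed alike; eight of ten lie between 0.0 kcal/mol and +2.8 kcal/mol; this step lies over the upper end of that span. In eight of ten or more of these steps the class's median, added to the barrier at B3LYP-D3(BJ)/def2-SVP, gave the barrier at ωB97M-V/def2-TZVP to within 1.4 kcal/mol: on a next step of the class computed alike allow for that much. This step's own sum, 19.3 kcal/mol, misses its barrier at ωB97M-V/def2-TZVP by 3.3 kcal/mol: more than the allowance; taken as it is, the barrier at B3LYP-D3(BJ)/def2-SVP misses that at ωB97M-V/def2-TZVP by 4.7 kcal/mol; this step is one of the 65 steps counted.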